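A hydroxyl group and a carbonate oxygen share one ring carbon in the reactant as drawn, and the reaction is drawn as `O=[C:5](O)[O:9][C:4]1(O)C[NH:3]1>>O=[C:5](O)[NH:3]C[C:4](O)=[O:9]`. A class here gathers steps in which the same bonds change; in this step a carbon-nitrogen bond forms, a carbon-nitrogen bond breaks, a carbon-oxygen bond breaks and a carbon-oxygen single bond becomes a double bond; its fellow members are steps that start from one molecule, from two public data sets, recomputed here. The sorting looks at the changing bonds and at which of them share an atom, at nothing beyond in the molecule; the members hold up to 10 non-hydrogen atoms.

What is the reactant? Its ring has three members, C4, a methylene carbon and N3: an aziridine whose nitrogen carries one hydrogen. C4 bears three bonds to heteroatoms, namely to N3, to O9 and to the oxygen of its hydroxyl group, and its fourth bond goes to the methylene carbon. O9 links C4 to C5. C5 carries a carbonyl oxygen and a hydroxyl group, which completes a carbonic acid monoester on the ring.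

Which bonds change? N3-C5 forms, joining the ring nitrogen to the carbonyl carbon of the side chain. C5-O9 breaks. N3-C4 breaks, and this opens the three-membered ring. C4-O9 rises to a double bond. At the saddle point the reacting atoms N3, C4, O9 and C5 form a ring of four atoms.

What is new in the product? The product `[O:9]=[C:4](O)C[NH:3][C:5](=O)O` is an open chain with a carbamic acid at N3, whose carbonyl carbon is C5, and a carboxylic acid at C4, with O9 as its carbonyl oxygen.

Electronic energies in the gas phase, barriers from the minimum at the reactant end of the path; both levels on geometries from B3LYP-D3(BJ)/def2-SVP. From M06-2X/def2-TZVP to ωB97M-V/def2-TZVP this step's barrier goes from 35.2 kcal/mol to 33.1 kcal/mol: by -2.1 kcal/mol. Over 128 steps of the class, computed alike, that change has a median of -2.5 kcal/mol; its middle eight tenths run from -3.8 kcal/mol to -1.5 kcal/mol: this step lies inside that span. For a next step of this class computed alike, add the class's median to its barrier at M06-2X/def2-TZVP and allow 1.3 kcal/mol either way for the barrier at ωB97M-V/def2-TZVP: it held in eight of ten or more of these steps. 2.1 kcal/mol is this step's miss with nothing added, 0.4 kcal/mol its miss with the median added (35.2 kcal/mol gives 32.7 kcal/mol, against 33.1 kcal/mol at ωB97M-V/def2-TZVP); the second is within the allowance. This step belongs to the 128 steps counted.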